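`COC[N:3]=[N+:7]=[N-:4].C/[CH:1]=[CH:5]/[N+](=O)[O-]>>COC[N:3]1[N:7]=[N:4][C@@H:1](C)[C@@H:5]1[N+](=O)[O-]`

`C[N:3]=[N+:7]=[N-:4].C/[CH:1]=[CH:5]/[N+](=O)[O-]>>C[N:3]1[N:7]=[N:4][C@@H:1](C)[C@@H:5]1[N+](=O)[O-]`

The two reactions shown share their class: either one, taken from left to right as drawn, is a 1,3-dipolar cycloaddition of an azide to an alkene.

Both reactions have the same alkene on the left-hand side, with a methyl group on C1 and a nitro group on C5, and beside it an azide whose nitrogen chain runs N3, N7, N4. On the right-hand side of each stands one molecule, built on a five-membered ring of N3, N7, N4, C1 and C5. Two bonds form in each reaction, N3-C5 and N4-C1: the right-hand side has them and the left-hand side has neither. C5-C1, drawn double on the left, drops to a single bond, and N3-N7 drops to a single bond too. The formal charges on N7 and N4 are gone on the right-hand side. The one group that is changed is the substituent on N3: a methoxymethyl group in the methoxymethyl member, a methyl group in the methyl member. On both sides it stands directly on N3, an atom whose bonds change: on the left at the end of the azide chain, on the right on the ring nitrogen bonded to N7 and C5. In the methoxymethyl member, the methylene carbon on N3 bears the oxygen, and the oxygen bears a terminal methyl.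

At neither level is a structure relaxed again: reactants and products stand as optimised at B3LYP-D3(BJ)/def2-SVP; reaction energies are ranked with their signs, the more negative being the lower, and not ranked at 1.0 kcal/mol or less apart; a reaction energy is, for both members, the difference between the separate, relaxed molecules of the two sides, left-hand side subtracted from right-hand side; neither the kind of energy nor the medium changes: each number is an electronic reaction energy in the gas phase. At B3LYP/def2-SVP the reaction energy of the methoxymethyl member is -22.6 kcal/mol and that of the methyl member -22.8 kcal/mol; neither is named as the lower, since 0.2 kcal/mol is too close to call. For the reaction energy at B3LYP-D3(BJ)/def2-SVP the calculation returns -30.6 kcal/mol for the methoxymethyl member and -29.5 kcal/mol for the methyl member: a difference of 1.1 kcal/mol, and the methoxymethyl member lies lower. Run the methyl member's reaction forwards and the methoxymethyl member's backwards, on paper: the energy of that exchange is the methyl member's reaction energy less the methoxymethyl member's. The step from B3LYP/def2-SVP to B3LYP-D3(BJ)/def2-SVP changes the reaction energy of the methoxymethyl member by -8.0 kcal/mol and that of the methyl member by -6.7 kcal/mol; the difference reads -0.2 kcal/mol at B3LYP/def2-SVP and +1.1 kcal/mol at B3LYP-D3(BJ)/def2-SVP and so changes by 1.3 kcal/mol. Within the class (837 counted pairs from 758 reactions), this change of level shifts a reaction energy by 7.1 kcal/mol and the difference within a pair by 0.6 kcal/mol, median sizes; in eight pairs out of ten the difference changes by at most 1.2 kcal/mol; for the 578 pairs that can be ranked at B3LYP/def2-SVP, the ranking at B3LYP-D3(BJ)/def2-SVP is the same in 501, reversed in none and too close to call in 77; this pair is one of the pairs counted for the class. If a further pair from the class is to be judged, estimate the difference at B3LYP-D3(BJ)/def2-SVP by the one at B3LYP/def2-SVP; eight times out of ten the two lie within 1.2 kcal/mol; in 501 of the 578 ranked pairs the lower member stays the same; single reaction energies are shifted at least twice as much, 7.1 kcal/mol against 0.6 kcal/mol in the median; the 1.2 kcal/mol reflects how the differences scatter, not how accurate either level is. The rule, applied to this pair, misses by 1.3 kcal/mol, outside the 1.2 kcal/mol allowed; no ranking can be given at B3LYP/def2-SVP; at B3LYP-D3(BJ)/def2-SVP the methoxymethyl member is the lower.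

How often such an estimate holds was counted on some computed cases of the class; for further cases it may hold less often.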